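Put this on the board and read along with me: `CC/[N:7]=[CH:1]/[CH:4]=[C:6](/C)[O:5][SiH:3](C)C>>CC[N:7](/[CH:1]=[CH:4]\[C:6](C)=[O:5])[SiH:3](C)C`. The forecaster pictured silicon reaching across the molecule and holding O5 and N7 at once.

The step drawn here, read from left to right, is a 1,5-shift of a silyl group from oxygen to nitrogen.

Let us read the left side with care, as you would at your desk. Silicon bears one hydrogen and two methyl groups, and it sits on O5. O5 is joined to C6, which also carries a methyl group. C6 is double-bonded to C4, C4 is single-bonded to C1, and C1 is double-bonded to N7, which bears the ethyl group. You have a chain of five atoms from O5 to N7, with silicon at the oxygen end. What must change? N7-Si3 forms and O5-Si3 breaks. Look at the right side and you see the rest: C1-C4 rises to a double bond, C6-O5 rises to a double bond, N7-C1 drops to a single bond and C4-C6 drops to a single bond.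

What would you make of that with only the structures in hand? The forecaster reasoned that silicon would become five-coordinate at the saddle point. Oxygen and nitrogen should occupy the two apical positions. The forecaster argued that silicon should tolerate that geometry well. It concluded that the barrier should stay short of extreme. The lone pair on N7 was thought to be a good nucleophile toward silicon. The forecaster reasoned that oxygen should leave silicon readily because the developing carbonyl would regain strong conjugation. And the two silicon bonds at the saddle point? The forecaster expected O5-Si3 to be stretched from its normal short length. It reasoned that N7-Si3 would be a partial bond too. The forecaster concluded that the transition state should sit about midway between reactant and product.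

Now let us turn to the calculation. One convention comes ahead of any energy: the level is ωB97M-V/def2-TZVP//B3LYP-D3(BJ)/def2-SVP in the gas phase and the energies are given in electronic energy, unless something else is named; a barrier is counted from the reactant at its lowest located minimum.

How high is the climb? The calculation gives a 2.5 kcal/mol barrier in electronic energy above the reactant at its lowest located minimum at ωB97M-V/def2-TZVP//B3LYP-D3(BJ)/def2-SVP in the gas phase. The blind forecast of 21.0 kcal/mol for the barrier in electronic energy above the reactant at its lowest located minimum at ωB97M-V/def2-TZVP//B3LYP-D3(BJ)/def2-SVP in the gas phase was 18.5 kcal/mol too high.

And the step as a whole? It comes to a -1.4 kcal/mol reaction energy in electronic energy between the separate, relaxed molecules of the two sides at ωB97M-V/def2-TZVP//B3LYP-D3(BJ)/def2-SVP in the gas phase.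

Now you can go to the saddle point itself, which has a single imaginary frequency of 94i cm-1. What moves in that mode? Of the stretching of the two forming and breaking bonds in the imaginary mode, N7-Si3 makes up 59%.

Take the oxygen side next. The path opens with an O5-Si3 distance of 1.72 Å at the reactant end of the path. The optimised structure then has an O5-Si3 distance of 1.86 Å at the transition state. The forecast of 1.95 Å for O5-Si3 was 0.09 Å too long, which counts as a hit.

What about the nitrogen side? The same structure has an N7-Si3 distance of 2.03 Å. The forecast of 2.15 Å for N7-Si3 was 0.12 Å too long, which counts as a hit. The path runs on to an N7-Si3 distance of 1.85 Å at the product end of the path.

A word on terms: by bond order is meant the Wiberg bond order in the IAO basis, by charge the IAO charge, at B3LYP-D3(BJ)/def2-SVP.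

What do the atoms carry? Silicon has a charge of 1.14 e on Si3 at the reactant end of the path, and then a charge of 1.08 e on Si3 at the transition state. Oxygen has a charge of -0.54 e on O5 at the reactant end of the path, and then a charge of -0.50 e on O5 at the transition state.

Now the bonds at the saddle point. The two silicon bonds stand at an N7-Si3 bond order of 0.50 and an O5-Si3 bond order of 0.50. Inside the chain you find a C1-C4 bond order of 1.29 and a C4-C6 bond order of 1.44. At the two ends of the chain you find an N7-C1 bond order of 1.60 and a C6-O5 bond order of 1.31.

How far has each silicon bond come? N7-Si3 has made 63% of its change in bond order, and O5-Si3 has made 38% of its change in bond order. N7-Si3 is further along than O5-Si3 at the transition state, with a synchronicity of 0.75 at the transition state. The two forming and breaking bonds have made 51% of their change in bond order on average at the transition state. The blind forecast that the transition state would be central holds: the saddle point is central.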